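`COC(=O)[C:2]#[N+:9][S-:5].CC/[CH:1]=[CH:6]/C=O`

Let us start with what is on the board. One partner is a linear chain of three atoms, C2, N9 and S5, with the ester group on C2, a formal positive charge on N9 and a formal negative charge on S5. The other partner has a double bond between C1 and C6, with an ethyl group on C1 and an aldehyde group on C6. We write the step out in full: `COC(=O)[C:2]#[N+:9][S-:5].CC/[CH:1]=[CH:6]/C=O>>CC[C@@H:1]1[S:5][N:9]=[C:2](C(=O)OC)[C@H:6]1C=O`.

The step drawn here, read from left to right, is a 1,3-dipolar cycloaddition of a nitrile sulfide to an alkene.

The product carries a five-membered ring. Reading the drawing, we see that two bonds form, C2-C6 and S5-C1, that C6-C1 drops to a single bond, and that C2-N9 drops from a triple to a double bond.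

The forecaster reasoned that S5 would be the softer, nucleophilic end of the dipole and that C2 would be its electrophilic end. It thought that conjugation with the aldehyde would make C1 electrophilic. The forecaster judged that two electron-poor partners would be a somewhat mismatched pairing. It also thought that the ethyl group on C1 would add a small cost. Against that, the forecaster expected a very reactive dipole with a low distortion cost. For the energy of the whole step, the forecaster reasoned that a poorly stabilized dipole and one pi bond would be traded for two new sigma bonds. It thought that a weak carbon-sulfur bond would temper the energy released.

How high is the climb? Barriers are counted from the separated molecules; unless something else is named they are given in electronic energy, in the gas phase, at ωB97M-V/def2-TZVP//B3LYP-D3(BJ)/def2-SVP. The calculation gives a barrier of 6.7 kcal/mol in electronic energy above the separated molecules at ωB97M-V/def2-TZVP//B3LYP-D3(BJ)/def2-SVP in the gas phase. The blind forecast of 13.0 kcal/mol for the barrier in electronic energy above the separated molecules at ωB97M-V/def2-TZVP//B3LYP-D3(BJ)/def2-SVP in the gas phase was 6.3 kcal/mol too high.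

Now we go through the kinds of energy, one at a time. With zero-point energy included, we write a barrier of 7.3 kcal/mol in electronic energy with zero-point energy above the separated molecules at ωB97M-V/def2-TZVP//B3LYP-D3(BJ)/def2-SVP in the gas phase. Enthalpy comes to a barrier of 7.1 kcal/mol in enthalpy above the separated molecules at ωB97M-V/def2-TZVP//B3LYP-D3(BJ)/def2-SVP in the gas phase. Free energy brings a barrier of 19.9 kcal/mol in free energy (harmonic, 1 atm) above the separated molecules at ωB97M-V/def2-TZVP//B3LYP-D3(BJ)/def2-SVP in the gas phase.

The treatment of low modes after Grimme places each vibration's entropy between that of a harmonic oscillator and that of a free rotor, closer to the rotor the softer the vibration, while zero-point energy and enthalpy stay harmonic. That treatment yields a barrier of 20.9 kcal/mol in free energy (low modes after Grimme, 1 atm) above the separated molecules at ωB97M-V/def2-TZVP//B3LYP-D3(BJ)/def2-SVP in the gas phase.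

Next we change the standard state. The board then carries a barrier of 18.0 kcal/mol in free energy (harmonic, 1 M) above the separated molecules at ωB97M-V/def2-TZVP//B3LYP-D3(BJ)/def2-SVP in the gas phase and a barrier of 19.1 kcal/mol in free energy (low modes after Grimme, 1 M) above the separated molecules at ωB97M-V/def2-TZVP//B3LYP-D3(BJ)/def2-SVP in the gas phase.

So far every count has started at the separated molecules. Where else can a count start? We also count a barrier of 9.0 kcal/mol in electronic energy above the complex of the two partners at ωB97M-V/def2-TZVP//B3LYP-D3(BJ)/def2-SVP in the gas phase. The same saddle point stands at a barrier of 12.0 kcal/mol in free energy (harmonic, 1 M) above the complex of the two partners at ωB97M-V/def2-TZVP//B3LYP-D3(BJ)/def2-SVP in the gas phase.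

We should also compare the two zeros directly. Counted from the complex of the two partners the barrier in electronic energy at B3LYP-D3(BJ)/def2-SVP in the gas phase is 5.4 kcal/mol higher than counted from the separated molecules. Keep basis-set superposition in mind: with a double-zeta basis, partners that sit close use each other's basis functions, so the complex and the saddle point both come out a few kcal/mol too low relative to the separated molecules.

Now, where does the step lead? The two sides show a reaction energy in electronic energy between the separate, relaxed molecules of the two sides at ωB97M-V/def2-TZVP//B3LYP-D3(BJ)/def2-SVP in the gas phase that comes to -54.9 kcal/mol. The blind forecast of -48.0 kcal/mol for the reaction energy in electronic energy between the separate, relaxed molecules of the two sides at ωB97M-V/def2-TZVP//B3LYP-D3(BJ)/def2-SVP in the gas phase was 6.9 kcal/mol too high. The path shows a reaction energy in electronic energy between the minima at the two ends of the path at ωB97M-V/def2-TZVP//B3LYP-D3(BJ)/def2-SVP in the gas phase that comes to -50.5 kcal/mol. The geometry method has a reaction energy in electronic energy between the minima at the two ends of the path at B3LYP-D3(BJ)/def2-SVP in the gas phase that comes to -38.7 kcal/mol.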